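The question: follow the reaction `C[C:8](C)=[N+:5]([O-])[O-].C[CH:6]=[O:7]>>C[C:8](C)([N+:5](=O)[O-])[C@H:6](C)[O-:7]` along its path from the reactant end to the product end, and state where the transition state lies, how high it stands and what the new bond looks like there.

At the reactant end stand the two partners. In `C[C:8](C)=[N+:5]([O-])[O-]`, C8 carries two methyl groups and a double bond to N5, and N5 carries two oxygens, each drawn with a negative charge, beside its own positive charge. In `C[CH:6]=[O:7]`, C6 carries a methyl group, a hydrogen and a double bond to O7. As drawn, from left to right, this step is an addition of a nitronate to an aldehyde, the carbon-carbon step of the Henry reaction. For the path, the bond orders are of Wiberg's kind, in the IAO basis and the charges are IAO charges.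

On the right of the drawing, `C[C:8](C)([N+:5](=O)[O-])[C@H:6](C)[O-:7]` holds the two partners in one molecule. One bond forms between them: C8-C6 is the new bond. C8-N5 drops to a single bond, and C6-O7 drops to a single bond. C8 now stands bonded to two methyl carbons, to C6 and to N5. N5 has a double bond to one oxygen and a single bond to the other, which carries a negative charge. O7 carries a negative charge as well, and C6 holds O7, a methyl group, a hydrogen and C8.

Barriers are counted from the complex of the two partners; unless something else is named they are given in electronic energy, in a conductor-like polarizable continuum model of dimethyl sulfoxide, at B3LYP-D3(BJ)/ma-def2-SVP (with p functions on hydrogen); the geometries were optimised in that medium too. The distance to watch is C8-C6. At 1% of the stretch of the path in which the bonds change the electronic energy at B3LYP-D3(BJ)/ma-def2-SVP (with p functions on hydrogen) in a conductor-like polarizable continuum model of dimethyl sulfoxide is 1.4 kcal/mol above the complex of the two partners, with C8-C6 at 2.68 Å (bond order 0.06).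

C6 holds O7 and C8 holds N5, so C6-O7 and C8-N5 stand at the two ends of the new bond.

Where does the transition state lie? The transition state lies at 75% of the stretch of the path in which the bonds change. Judged by how far the bond changes have come, the transition state is late. The path has a single stage.

How high does it stand? Its height comes out as a 7.3 kcal/mol barrier in electronic energy above the complex of the two partners at B3LYP-D3(BJ)/ma-def2-SVP (with p functions on hydrogen) in a conductor-like polarizable continuum model of dimethyl sulfoxide. Beside it stands an 8.5 kcal/mol barrier in electronic energy above the complex of the two partners at ωB97M-V/def2-TZVP//B3LYP-D3(BJ)/ma-def2-SVP (with p functions on hydrogen) in a conductor-like polarizable continuum model of dimethyl sulfoxide.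

At which point of the stretch is the change in C8-C6 at its midpoint? C8-C6 reaches half of its change at 69% of the stretch of the path in which the bonds change.

What distance and bond order does C8-C6 have at the transition state? At 75% of the stretch of the path in which the bonds change the electronic energy at B3LYP-D3(BJ)/ma-def2-SVP (with p functions on hydrogen) in a conductor-like polarizable continuum model of dimethyl sulfoxide is 7.3 kcal/mol above the complex of the two partners, with C8-C6 at 1.96 Å (bond order 0.50). At 75% of that stretch the path is not yet at its end: the energy there lies 2.4 kcal/mol above the minimum at the product end of the path. The calculation gives a reaction energy of 4.9 kcal/mol in electronic energy between the minima at the two ends of the path at B3LYP-D3(BJ)/ma-def2-SVP (with p functions on hydrogen) in a conductor-like polarizable continuum model of dimethyl sulfoxide.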